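`[H]/N=[C:5]1\[N-:2][N:7](C)[N@H+:4]1C`

One bond has to break, N4-N7, and nothing has to form. That much can be read from the labelled reaction, `[H]/N=[C:5]1\[N-:2][N:7](C)[N@H+:4]1C>>[H]/N=[C:5](\[N:2]=[N:7]\C)[NH:4]C`. The reactant `[H]/N=[C:5]1\[N-:2][N:7](C)[N@H+:4]1C` is a ring of four atoms as drawn: N2, N7, N4 and C5. N2 carries a formal negative charge, N4 a formal positive charge, a hydrogen and a methyl group. N7 has a methyl group too, and C5 holds the imine nitrogen outside the ring. In the product `[H]/N=[C:5](\[N:2]=[N:7]\C)[NH:4]C` the ring is gone and both formal charges with it. The drawing also shows that N2-N7 rises to a double bond. So a chain remains, running from N4 over C5 and N2 to N7.

A drawing is silent on heights and distances, and a sceptic wants several things settled. How long is N4-N7 near the top of the climb? Where on the path does the transition state lie? How high is the barrier, and does a second method give the same height? Where does the energy stand once the ring has opened?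

Two conventions are needed for any answer to mean something. As to how a bond is weighed, bond orders are Wiberg bond orders in the IAO basis. As to the energies, unless something else is named, an energy here is an electronic energy at B3LYP-D3(BJ)/def2-SVP in the gas phase, and a barrier is counted from the minimum at the reactant end of the path.

Now to the molecule itself, starting from the reactant end, with the eye on the one bond of the ring that has to go. The thing to know is the separation of the two nitrogen atoms and the price paid for it: at 24% of the stretch of the path in which the bonds change the electronic energy at B3LYP-D3(BJ)/def2-SVP in the gas phase is 9.1 kcal/mol above the minimum at the reactant end of the path, with N4-N7 at 1.77 Å (bond order 0.70). Is that already the summit, or does it lie further on? In the calculation, the transition state lies at 28% of the stretch of the path in which the bonds change. A position alone does not characterise a saddle point, and the accompanying judgement is that judged by how far the bond changes have come, the transition state is early.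

Next the height. The climb along this path comes out as a 9.3 kcal/mol barrier in electronic energy above the minimum at the reactant end of the path at B3LYP-D3(BJ)/def2-SVP in the gas phase. One method is one opinion, and a single-point energy on the same geometries returns a 13.7 kcal/mol barrier in electronic energy above the minimum at the reactant end of the path at ωB97M-V/def2-TZVP//B3LYP-D3(BJ)/def2-SVP in the gas phase.

Does anything interrupt the way beyond the summit, a second hump or a resting place? On that, the path runs in one stage. How far along must one go to find the breaking bond at its midpoint? By the computed bond orders, N4-N7 is half changed at 40% of the stretch of the path in which the bonds change.

What remains is the product end. The things to inspect there are what is left between the two nitrogen atoms and where the energy stands relative to the start: at 95% of the stretch of the path in which the bonds change the electronic energy at B3LYP-D3(BJ)/def2-SVP in the gas phase is 11.8 kcal/mol below the minimum at the reactant end of the path, with N4-N7 at 2.27 Å (bond order 0.08).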